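The forecaster saw the two drawn structures, the bonds marked as changing, the method and the medium; it saw no energy, no optimised geometry and no bond order. The reactant is `N[O:7][C:1](=[O:4])[CH:5]=[CH2:3]` and the product is `N[O:7][CH2:3][CH:5]=[C:1]=[O:4]`. In the reactant the oxygen O7 carries an amino group and is bonded to the carbonyl carbon C1. That carbon is joined through C5 to the terminal methylene carbon C3. In the product the same oxygen sits on C3, and C1 has become the central carbon of a cumulated unit that ends in O4. Read off the drawings, C1-O7 breaks and C3-O7 forms. C5-C3 drops to a single bond, and C1-C5 rises to a double bond. The reacting atoms O7, C1, C5 and C3 close a ring of four atoms at the transition state.

From these structures the forecaster reasoned that the oxygen would migrate across the three-carbon frame in one cyclic event. It reasoned that a shift of this kind through so small a ring should be costly. The forecaster thought that some separation of charge between the migrating oxygen and the carbon frame could ease the cost, but that this relief should stay limited in the gas phase. The forecaster argued that the amino group would make O7 a reasonable leaving group, so that C1-O7 should already be stretched at the saddle point. It reasoned that the four-centre arrangement would keep both partial bonds long and close to one another in length, with the forming bond expected to be the longer of the two. The forecaster concluded that two partial bonds of such like length should place the transition state in the middle of the path.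

The geometry comes before the energy. At the start of the path, the optimised structures show C1-O7 at 1.35 Å at the reactant end of the path. At the saddle point the same bond appears as C1-O7 at 1.69 Å at the transition state. For this breaking bond, the forecast of 1.98 Å for C1-O7 is 0.29 Å longer than the calculated value. The new contact to the methylene carbon is found as C3-O7 at 1.85 Å, and once the shift is complete as C3-O7 at 1.42 Å at the product end of the path. The blind forecast of 2.04 Å for C3-O7 at the transition state is 0.19 Å longer than the calculated value.

How far each bond has come is a matter of bond order, and a convention is needed for that: charges are IAO charges and bond orders are Wiberg bond orders in the IAO basis, at B3LYP-D3(BJ)/def2-SVP. By this count the saddle point has C3-O7 with a bond order of 0.52 at the transition state and C1-O7 with a bond order of 0.57. The carbon frame between them shows C5-C3 with a bond order of 1.30 and C1-C5 with a bond order of 1.37. Expressed as progress, the two forming and breaking bonds have made 51% of their change in bond order on average. As for the course of the path, the path has a single stage, and along the path C3-O7 and C1-O7 change together. On the place of the saddle point along the path, the blind forecast that the transition state would be central holds: this is a central transition state.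

The height of the saddle point remains. A statement of convention precedes it: what follows is electronic energy at ωB97M-V/def2-TZVP on geometries from B3LYP-D3(BJ)/def2-SVP in the gas phase wherever nothing else is named, with each barrier counted from the minimum at the reactant end of the path. The calculation yields a barrier of 61.9 kcal/mol in electronic energy above the minimum at the reactant end of the path at ωB97M-V/def2-TZVP//B3LYP-D3(BJ)/def2-SVP in the gas phase. Set against this number, the blind forecast of 50.0 kcal/mol for the barrier in electronic energy above the minimum at the reactant end of the path at ωB97M-V/def2-TZVP//B3LYP-D3(BJ)/def2-SVP in the gas phase lies 11.9 kcal/mol under the calculated value.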